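Which bonds does the step `CC[C:2]#[N+:8][N-:4]C.CC(=O)[C:1](C)=[CH2:3]>>CC[C:2]1=[N:8][N:4](C)[C@@:1](C)(C(C)=O)[CH2:3]1` form and change, and what sits at its reacting atoms? In `CC[C:2]#[N+:8][N-:4]C` an ethyl group sits on C2 and a methyl group on N4; C2 is joined to N8 by a triple bond, N8 is joined to N4, N8 bears the formal positive charge and N4 the formal negative charge. In `[CH2:3]=[C:1](C)C(C)=O` C1 bears a methyl group and an acetyl group, and C3, at the far end of the double bond C3-C1, is a methylene end. The step drawn here, read from left to right, is a 1,3-dipolar cycloaddition of a nitrile imine to an alkene. The nitrile imine supplies C2, N8 and N4, and the alkene supplies C1 and C3. Two bonds form: C2-C3 joins the carbon with the ethyl group to the methylene end, and N4-C1 joins the nitrogen with the methyl group to the carbon with the acetyl group. C3-C1 drops to a single bond. C2-N8, a triple bond in the reactant, is drawn as a double bond in the product. The product `CC[C:2]1=[N:8][N:4](C)[C@@:1](C)(C(C)=O)[CH2:3]1` is a five-membered ring of C2, N8, N4, C1 and C3, with no formal charge on any atom. In it C1 is a stereocentre, drawn with one configuration, and carries N4, C3, the methyl group and the acetyl group. Reaction energies are differences between the separate, relaxed molecules of the two sides; the comparison is of electronic energies in the gas phase; the two levels differ in how the energy is computed, not in the structures: the geometries are those of B3LYP-D3(BJ)/def2-SVP. For this step the calculation gives a reaction energy of -54.2 kcal/mol at B3LYP/def2-SVP and of -63.6 kcal/mol at B3LYP-D3(BJ)/def2-SVP; the shift is -9.4 kcal/mol. Within the class, over 323 counted steps, the shift has a median of -7.1 kcal/mol, eight of ten from -9.2 kcal/mol to -5.6 kcal/mol; among those counted, this step lies under that span. On a further step of the class, its reaction energy at B3LYP/def2-SVP less 7.1 kcal/mol stands for the one at B3LYP-D3(BJ)/def2-SVP, with a margin of 2.1 kcal/mol, as far as that span reaches from the median; such a margin covers the move from one level to the other and says nothing of the error left at the second. Worked on this step, -54.2 kcal/mol less 7.1 kcal/mol makes -61.3 kcal/mol; the value computed at B3LYP-D3(BJ)/def2-SVP is -63.6 kcal/mol, 2.3 kcal/mol away, outside the margin.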